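On the left of `COC[N+:4](=[CH2:6])[CH-:8][CH:7]=[C:5](C)[CH3:2]>>COC[N:4]([CH3:6])/[CH:8]=[CH:7]\[C:5](C)=[CH2:2]`, the positively charged N4 carries a methoxymethyl group, the methylene carbon C6 through a double bond, and the negatively charged carbon C8. C8 bears one hydrogen and is joined by a single bond to C7, and C7 is joined by a double bond to C5, which bears two methyl groups, one of them C2. As drawn, from left to right, this step is a [1,6] shift of hydrogen from a methyl group, cis to the dipole on the far carbon of the vinyl group, to the methylene end of a vinyl azomethine ylide, giving an N-methyl-1-aminodiene. H2 is one of the three hydrogens of C2, and C6 as drawn bears two hydrogens. The H2-C2 bond breaks and the H2-C6 bond forms. Along the chain, C2-C5 rises to a double bond, C5-C7 drops to a single bond and C7-C8 rises to a double bond, while N4-C6 drops to a single bond. The product `[CH2:2]=[C:5](C)/[CH:7]=[CH:8]\[N:4]([CH3:6])COC` carries no formal charge: C6 is now a methyl group on a neutral tertiary nitrogen, C2 is the methylene end of the new C2-C5 double bond, and the new C7-C8 double bond has N4 and C5 cis to each other. Harmonic frequencies, geometries and energies all come from B3LYP-D3(BJ)/def2-SVP, gas phase; both barriers are heights above the reactant at its lowest located minimum; throughout this class one molecule passes through the saddle point. Vibrations keep half a quantum each even at absolute zero: the zero-point energy; its change on the way to the saddle point goes into the barrier. The electronic barrier of this step, 6.3 kcal/mol, becomes 4.6 kcal/mol with zero-point energy: the correction amounts to -1.7 kcal/mol. Four in five of 127 counted steps of the class show a correction from -2.1 kcal/mol to -1.2 kcal/mol, median -1.6 kcal/mol; this step's correction lies inside that range. Once 1.6 kcal/mol was taken off, the electronic barrier came within the margin, 0.5 kcal/mol, of the barrier with zero-point energy in at least four of five counted steps; estimate a further step likewise. On this step the rule predicts 4.7 kcal/mol, the calculation finds 4.6 kcal/mol, 0.1 kcal/mol away, inside the margin.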